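`Cl/[CH:2]=[CH:3]/[CH:8]=[CH2:5].O=C/[CH:9]=[CH:7]/c1ccco1`

Two carbon-carbon bonds have to be made in this step and none is broken outright: C5-C9 forms, and C2-C7 forms. The partners are the chlorodiene `Cl/[CH:2]=[CH:3]/[CH:8]=[CH2:5]` and the furyl-substituted enal `O=C/[CH:9]=[CH:7]/c1ccco1`. C2 carries the chlorine, C5 is the methylene end of the diene, C7 carries the furan ring and C9 the aldehyde group. Within the diene, C5-C8 drops to a single bond and C3-C2 drops to a single bond, while C8-C3 rises to a double bond. In the enal, C9-C7 drops to a single bond. The product `O=C[C@@H:9]1[CH2:5][CH:8]=[CH:3][C@@H:2](Cl)[C@H:7]1c1ccco1` is a cyclohexene with three stereocentres, at C9, C2 and C7.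

At the saddle point the reacting atoms form a ring of six atoms, with the diene s-cis and the approach exo. The saddle point and the minima on both sides were optimised at B3LYP-D3(BJ)/def2-SVP in the gas phase; each further level enters as a single point on those geometries. What is open, then, is a matter of numbers. How high is the barrier at the geometry's own level? By how much does the number differ at each of the other three levels?

A convention is needed at this point: unless something else is named, an energy here is an electronic energy at B3LYP-D3(BJ)/def2-SVP in the gas phase, and a barrier is counted from the separated molecules.

The shifts are taken in turn, starting with the level that shares its functional with the optimisation. For that level, in electronic energy in the gas phase, the change from B3LYP-D3(BJ)/def2-SVP to B3LYP/6-31G(d)//B3LYP-D3(BJ)/def2-SVP raises the barrier, counted from the separated molecules, by 13.9 kcal/mol (this shift includes the effect of dropping the dispersion correction). With the same basis set and another functional, in electronic energy in the gas phase, the change from B3LYP-D3(BJ)/def2-SVP to M06-2X/6-31G(d)//B3LYP-D3(BJ)/def2-SVP raises the barrier, counted from the separated molecules, by 2.2 kcal/mol. For the remaining level, in electronic energy in the gas phase, the change from B3LYP-D3(BJ)/def2-SVP to ωB97X-D/def2-SVP//B3LYP-D3(BJ)/def2-SVP raises the barrier, counted from the separated molecules, by 3.9 kcal/mol.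

The barriers themselves come next, in the same order. The optimisation level yields an 11.6 kcal/mol barrier in electronic energy above the separated molecules at B3LYP-D3(BJ)/def2-SVP in the gas phase. The single point that comes next has a 25.4 kcal/mol barrier in electronic energy above the separated molecules at B3LYP/6-31G(d)//B3LYP-D3(BJ)/def2-SVP in the gas phase. Then comes a 13.7 kcal/mol barrier in electronic energy above the separated molecules at M06-2X/6-31G(d)//B3LYP-D3(BJ)/def2-SVP in the gas phase. The series closes with a 15.5 kcal/mol barrier in electronic energy above the separated molecules at ωB97X-D/def2-SVP//B3LYP-D3(BJ)/def2-SVP in the gas phase.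

How much energy separates the two sides of the step? Computed for the optimisation level is a reaction energy in electronic energy between the separate, relaxed molecules of the two sides at B3LYP-D3(BJ)/def2-SVP in the gas phase that comes to -36.4 kcal/mol. The next level in the series has a reaction energy in electronic energy between the separate, relaxed molecules of the two sides at B3LYP/6-31G(d)//B3LYP-D3(BJ)/def2-SVP in the gas phase that comes to -23.5 kcal/mol. After it stands a reaction energy in electronic energy between the separate, relaxed molecules of the two sides at M06-2X/6-31G(d)//B3LYP-D3(BJ)/def2-SVP in the gas phase that comes to -42.5 kcal/mol. The remaining entry is a reaction energy in electronic energy between the separate, relaxed molecules of the two sides at ωB97X-D/def2-SVP//B3LYP-D3(BJ)/def2-SVP in the gas phase that comes to -45.3 kcal/mol.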